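Which bonds change in this step, what does its transition state look like, and how high is its barrier?

The bonds to be made and broken stand in the drawn step `C[C@H]1O[C@H](O[C@@H]2[C@@H](O)[C@H](O)O[C@H](CO)[C@H]2OC(=O)/C=C/c2cc[c:7]([O-:1])c(O)c2)[C@@H](O)[C@@H](O)[C@@H]1O.C[CH2:9][Br:6]>>C[C@H]1O[C@H](O[C@@H]2[C@@H](O)[C@H](O)O[C@H](CO)[C@H]2OC(=O)/C=C/c2cc[c:7]([O:1][CH2:9]C)c(O)c2)[C@@H](O)[C@@H](O)[C@@H]1O.[Br-:6]`. O1-C9 forms and C9-Br6 breaks. The step drawn here, read from left to right, is a displacement of halide from an alkyl halide by an aryloxide.

O1 carries the formal negative charge of the substrate and is bonded to C7 of a benzene ring. One ring neighbour of C7 bears a hydroxyl group, and the ring carbon para to C7 carries a trans alkene joined to the carbonyl carbon of an ester group. Beyond the ester oxygen lie two six-membered rings with one oxygen each, linked through a further oxygen and bearing hydroxyl groups. On the other side, C9 is a methylene carbon with a methyl group and Br6 on it, and the bromoethane is neutral. In the products, O1 links C7 to C9, and Br6 stands alone as bromide with the negative charge.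

How long are the two reacting bonds at the saddle point? The optimised structure has lengths of 2.01 Å for O1-C9 and 2.47 Å for C9-Br6 at the transition state. For the breaking bond the reference is C9-Br6 at 1.97 Å at the reactant end of the path; for the forming bond it is O1-C9 at 1.44 Å at the product end of the path.

How are the three reacting atoms arranged at the saddle point? The transition state has an angle O1-C9-Br6 of 166° at the transition state.

What do the bond orders say? Here charges are GFN2-xTB charges and bond orders are Wiberg bond orders from GFN2-xTB, on the potential's geometries. The saddle point shows O1-C9 with a bond order of 0.33 at the transition state and C9-Br6 with a bond order of 0.51. The bond from O1 to the ring deserves a look too, and the same structure has C7-O1 with a bond order of 1.33.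

Which partner gives electrons? The substrate has given up charge at the transition state, and the bromoethane has taken up charge at the transition state.

How high is the barrier? Throughout, energies are given in electronic energy from OrbMol v2 in the gas phase and a barrier is counted from the complex of the two partners, unless something else is named. Trained on ωB97M-V/def2-TZVPD data, the neural network potential OrbMol v2 supplied geometries and energies; only one starting conformer was followed. The calculation gives this step a barrier of 18.3 kcal/mol.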